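`[CH:6]#[N+:2][S-:9].C[C:1](C)=[N:4]CC#N>>C[C:1]1(C)[S:9][N:2]=[CH:6][N:4]1CC#N`

`FC(F)[C:6]#[N+:2][S-:9].C[C:1](C)=[N:4]CC#N>>C[C:1]1(C)[S:9][N:2]=[C:6](C(F)F)[N:4]1CC#N`

The pair shown is made of two reactions of a single class: from left to right as drawn, a 1,3-dipolar cycloaddition of a nitrile sulfide to an imine each time.

Both members use the same imine on the left-hand side: C1 carries two methyl groups and is double-bonded to N4, and N4 carries a cyanomethyl group. The partner on the left of each member is a nitrile sulfide, with C6 triple-bonded to N2 and N2 bonded to S9. N2 bears a positive formal charge and S9 a negative one. On the right-hand side of each reaction stands one molecule with a five-membered ring and no formal charges. Its ring atoms, in order, are C1, S9, N2, C6 and N4. The right-hand side has two bonds that the left-hand side lacks: C6-N4 forms and S9-C1 forms. No bond breaks outright. N4-C1 drops to a single bond. C6-N2, a triple bond on the left, is a double bond in the ring. The one group that changes is the group on C6: the hydrogen member has a hydrogen atom there, and the difluoromethyl member has a difluoromethyl group. On the left-hand side, this group stands directly on C6, an atom whose bonds change. On the right-hand side, it stands on that same atom, now the ring carbon between N2 and N4.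

Reaction energies are ranked with their signs, the more negative being the lower, and not ranked at 1.0 kcal/mol or less apart; what is compared throughout is the electronic reaction energy in the gas phase; the four numbers rest on the structures optimised at B3LYP-D3(BJ)/def2-SVP; both reaction energies are defined alike: the difference between the separate, relaxed molecules of the two sides, with the left-hand side subtracted.

The hydrogen member has a reaction energy of -42.7 kcal/mol at M06-2X/def2-TZVP, the difluoromethyl member one of -48.7 kcal/mol: a difference of 6.0 kcal/mol, and the difluoromethyl member lies lower.

The hydrogen member's reaction energy at ωB97M-V/def2-TZVP amounts to -46.9 kcal/mol, the difluoromethyl member's to -53.3 kcal/mol: a difference of 6.4 kcal/mol, and the difluoromethyl member lies lower.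

The difference, the difluoromethyl member's reaction energy less the hydrogen member's, is what a formal exchange would cost or give: the difluoromethyl member's reaction forwards together with the hydrogen member's backwards.

From M06-2X/def2-TZVP to ωB97M-V/def2-TZVP, -4.2 kcal/mol is the shift of the hydrogen member's reaction energy and -4.6 kcal/mol that of the difluoromethyl member's; the difference between the two changes by 0.4 kcal/mol, from -6.0 kcal/mol to -6.4 kcal/mol.

In this class, where 67 pairs of 56 reactions are counted, a reaction energy shifts by 4.5 kcal/mol in the median, a difference by 0.5 kcal/mol (sizes only); eight in ten differences change by 0.8 kcal/mol at most; for the 54 pairs that can be ranked at M06-2X/def2-TZVP, the ranking at ωB97M-V/def2-TZVP is the same in 53, reversed in none and too close to call in 1; this pair was itself counted.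

Looking ahead to the next pair of this class, the difference at M06-2X/def2-TZVP serves as the estimate at ωB97M-V/def2-TZVP, to within 0.8 kcal/mol eight times out of ten; in 53 of the 54 ranked pairs the lower member stays the same; the 0.5 kcal/mol of a difference compares with 4.5 kcal/mol for a reaction energy on its own: at least double; what is measured is the change of level, not the error of either level.

Held against that rule, this pair's difference changes by 0.4 kcal/mol, within the rule's 0.8 kcal/mol; and the difluoromethyl member keeps the lower reaction energy from M06-2X/def2-TZVP to ωB97M-V/def2-TZVP.

How often such an estimate holds was counted on some computed cases of the class; for further cases it may hold less often.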